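Bonds to make and break in `CC[C:5]#[N+:3][N-:4]C.CN(C)[C:1]#[N:6]>>CC[c:5]1[n:3][n:4](C)[c:1](N(C)C)[n:6]1`: C5-N6 and N4-C1 form, and no bond breaks outright. The step drawn here, read from left to right, is a 1,3-dipolar cycloaddition of a nitrile imine to a nitrile. The nitrile imine is a three-atom chain of C5, N3 and N4. C5 carries an ethyl group and is triple-bonded to N3, N3 carries the formal positive charge, and N4 carries the formal negative charge and a methyl group. In the nitrile partner, C1 is triple-bonded to N6 and carries a dimethylamino group, while N6 is a terminal atom with no substituent. The two new bonds close a five-membered ring of C5, N3, N4, C1 and N6, and the formal charges are gone. C5 now bears the ethyl group and the ring nitrogens N3 and N6, C1 bears the dimethylamino group and the ring nitrogens N4 and N6, and N4 bears its methyl group, N3 and C1. Drawn with localised bonds, the ring has C5-N3 and N6-C1 as its double bonds. Geometries from B3LYP-D3(BJ)/def2-SVP; on them electronic energies in the gas phase, barriers from the separated molecules. From B3LYP/def2-SVP to B3LYP-D3(BJ)/def2-SVP this step's barrier goes from 8.6 kcal/mol to 2.2 kcal/mol: by -6.4 kcal/mol. In its class, 39 steps computed alike, the same change comes to -5.7 kcal/mol in the median and to between -6.8 kcal/mol and -4.6 kcal/mol in eight of ten: this step lies inside that span. What carries over to a next step computed alike is the barrier at B3LYP/def2-SVP plus the class's median, with an allowance of 1.1 kcal/mol, as an estimate of the barrier at B3LYP-D3(BJ)/def2-SVP: the sum lay that near in eight of ten or more of the steps counted. With nothing added this step's barriers at B3LYP/def2-SVP and at B3LYP-D3(BJ)/def2-SVP lie 6.4 kcal/mol apart; once the median is added the distance is 0.7 kcal/mol (the sum: 2.9 kcal/mol): within the allowance. This step is itself among the 39 steps counted.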